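Exam question: follow the reaction `C[C:7]([CH3:10])=[CH:1][C-:4](C)[N+:2]#[C:3]c1ccc(Br)cc1>>C[C:7](=[CH2:10])/[CH:1]=[C:4](C)\[N:2]=[CH:3]\c1ccc(Br)cc1` along its path from the reactant end to the product end, and state what its barrier is and where its transition state lies.

C3 is the nitrile carbon. It carries a bromophenyl ring, with the bromine para to C3, and it is triply bonded to N2, which bears the formal positive charge. Next to N2 stands C4, which bears the formal negative charge and carries a methyl group. C4 is also joined to C1, a vinyl carbon with one hydrogen of its own. C1 is double bonded to C7, and C7 carries two methyl groups. One of these methyl groups holds C10, and H10 is one of the three hydrogens on C10. Four atoms lie between C10 and C3: C7, C1, C4 and N2. C3 carries no hydrogen in the reactant.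

The other side of the arrow is `[CH2:10]=[C:7](C)/[CH:1]=[C:4](C)\[N:2]=[CH:3]\c1ccc(Br)cc1`. There C3 carries the former H10 and keeps the bromophenyl ring, C4 keeps its methyl group, C10 is a methylene end on C7, and the formal charges on N2 and C4 are gone. As drawn, H10-C3 forms and H10-C10 breaks. Along the chain, C10-C7 rises to a double bond, C7-C1 drops to a single bond, C1-C4 rises to a double bond and N2-C3 drops from a triple to a double bond.

The step drawn here, read from left to right, is a [1,6] shift of hydrogen from a methyl group, cis to the dipole on the far carbon of the vinyl group, to the nitrile carbon of a C-vinyl nitrile ylide, giving a 2-azatriene.

The level is B3LYP-D3(BJ)/def2-SVP in the gas phase, the energies are given in electronic energy and a barrier is counted from the minimum at the reactant end of the path, unless something else is named. The charges are IAO charges and the bond orders are of Wiberg's kind, in the IAO basis. The path has a single stage.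

The atom to watch is H10, with C10 on one side and C3 on the other. 3% of the way along the stretch of the path in which the bonds change, the electronic energy at B3LYP-D3(BJ)/def2-SVP in the gas phase lies 3.9 kcal/mol above the minimum at the reactant end of the path; H10-C3 measures 2.11 Å (bond order 0.05), H10-C10 measures 1.11 Å (0.89).

How high is the barrier? The climb comes out as a 10.0 kcal/mol barrier at B3LYP-D3(BJ)/def2-SVP in the gas phase, in electronic energy, above the minimum at the reactant end of the path. Beside it stands a 14.0 kcal/mol barrier at ωB97M-V/def2-TZVP//B3LYP-D3(BJ)/def2-SVP in the gas phase, in electronic energy, above the minimum at the reactant end of the path.

Where does the transition state lie? The transition state is reached at 64% of the stretch of the path in which the bonds change.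

Is this transition state early, central or late? At the transition state the two forming and breaking bonds stand, on average, at 43% of their change in bond order; under 40% counts as early and over 60% as late, so it is central; the per cent of the stretch measures something else, the place on the way.

The bonds to look at there are again H10-C3 and H10-C10. 64% of the way along the stretch of the path in which the bonds change, the electronic energy at B3LYP-D3(BJ)/def2-SVP in the gas phase lies 10.0 kcal/mol above the minimum at the reactant end of the path; H10-C3 measures 1.43 Å (bond order 0.39), H10-C10 measures 1.30 Å (0.53).

The path goes on beyond the point at 64% of that stretch: the energy there is still 29.5 kcal/mol above the minimum at the product end of the path. The calculation gives a reaction energy of -19.5 kcal/mol at B3LYP-D3(BJ)/def2-SVP in the gas phase, in electronic energy, between the minima at the two ends of the path.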